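`CC1(N)N[C:3](C)(C)[C:6]1=O.[CH4:4]`

A ketone carbon, C6, and a carbon with two methyl groups, C3, stand side by side in a small ring, and the second reactant is methane: `CC1(N)N[C:3](C)(C)[C:6]1=O.[CH4:4]>>CC(N)(N[CH:3](C)C)[C:6](=O)[CH3:4]`. A carbon-carbon bond forms, a carbon-hydrogen bond forms, a carbon-carbon bond breaks and a carbon-hydrogen bond breaks: this pattern the step shares with the other members of its class, steps that start from two molecules, all from a public data set, all recomputed alike. For the class it counts which bonds change and which of them share an atom, nothing else in the molecules; no member has more than 10 non-hydrogen atoms.

What does the ring molecule hold? Its ring has four atoms, three carbons and one nitrogen. C3 carries its two methyl groups and is bonded to the ring nitrogen, which bears one hydrogen. C6 carries the ketone oxygen by a double bond. The fourth ring atom links C6 to the nitrogen on the other side and bears a methyl group and an amino group.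

What does the other molecule bring? Methane brings C4, a carbon with four hydrogens and no further heavy atom. H4 is one of those four hydrogens.

Which bonds change, and between which atoms? C3-C6 breaks, and the ring opens there. C4-H4 breaks as well. C4-C6 forms, a new bond from the methane carbon to the ketone carbon. C3-H4 forms, a new bond from that hydrogen to the carbon with the two methyl groups. At the saddle point, C3, C6, C4 and H4 form a ring of four atoms.

What is new in the product? The product is an open chain. C6 now bears C4 as a methyl group and is the carbonyl carbon of an acetyl group. C3 now bears the former H4, beside its two methyl groups and the nitrogen.

On geometries from B3LYP-D3(BJ)/def2-SVP throughout: electronic energies in the gas phase, with barriers from the separated molecules. The barrier of this step: 80.8 kcal/mol at B3LYP/def2-SVP; 75.2 kcal/mol at B3LYP-D3(BJ)/def2-SVP; the move, -5.6 kcal/mol. Over 86 steps of the class, computed alike, that change has a median of -5.7 kcal/mol; its middle eight tenths run from -6.9 kcal/mol to -4.4 kcal/mol: this step lies inside that span. For a next step of this class computed alike: add the class's median to the barrier at B3LYP/def2-SVP and allow for 1.3 kcal/mol: in eight of ten or more of these steps the sum lay that near the barrier at B3LYP-D3(BJ)/def2-SVP. If nothing is added, this step's barrier at B3LYP/def2-SVP is 5.6 kcal/mol off the one at B3LYP-D3(BJ)/def2-SVP; adding the median gives 75.1 kcal/mol and leaves 0.1 kcal/mol: within the allowance. This step is one of the 86 steps counted.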